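`F[C:5]([CH:8]=[CH2:9])=[CH2:3].CS(=O)(=O)/[CH:4]=[CH:2]/C`

C9-C4 and C3-C2 are the two bonds you have to make in `F[C:5]([CH:8]=[CH2:9])=[CH2:3].CS(=O)(=O)/[CH:4]=[CH:2]/C>>CS(=O)(=O)[C@@H:4]1[CH2:9][CH:8]=[C:5](F)[CH2:3][C@H:2]1C`. As drawn, from left to right, this step is a Diels-Alder reaction. What are the two molecules? The first is the diene: C5-C3 and C9-C8 are its double bonds, C8-C5 is the single bond joining them, and C3 and C9 are its two ends. A fluorine sits on C5. The second is the dienophile: C4-C2 is its double bond, with the methylsulfonyl group on C4 and a methyl group on C2, trans across that bond as drawn. Which end meets which? C9 bonds to C4, the carbon with the methylsulfonyl group, and C3 bonds to C2, the carbon with the methyl group. And the double bonds? C5-C3, C9-C8 and C4-C2 each drop to a single bond, and C8-C5 rises to a double bond. At the saddle point the six reacting atoms form a ring, and the transition state is endo, with the methylsulfonyl group as the reference group. The product holds a new six-membered carbon ring, in which C4 and C2 are now stereocentres and the fluorine stands on the new double bond. One level throughout, B3LYP-D3(BJ)/def2-SVP, gas phase, geometries and harmonic frequencies included; in this class two molecules meet at the saddle point; each barrier is taken from the separated molecules. At absolute zero the vibrations still hold energy, the zero-point energy; its change up to the saddle point corrects the electronic barrier. This step's barrier: 11.0 kcal/mol in electronic energy, 12.8 kcal/mol with zero-point energy; the correction is +1.8 kcal/mol. Four in five of 3,922 counted steps of the class show a correction from +1.3 kcal/mol to +2.1 kcal/mol, median +1.7 kcal/mol; this step's correction lies inside that range. For a further step of the class: its electronic barrier plus 1.7 kcal/mol, margin 0.4 kcal/mol: enough in at least four of five counted steps. Checked on this step itself: 12.7 kcal/mol from the rule, 12.8 kcal/mol from the calculation, a distance of 0.1 kcal/mol, inside the margin. This step's electronic barrier is better taken from ωB97M-V/def2-TZVP, which on the same geometries gives 19.8 kcal/mol.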